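At the reactant end of the path, before any bond has started to change, the two molecules stand as drawn: `C=C/[CH:7]=[N+:9](/C)[O-:4].FC(F)[C:3]#[CH:6]>>C=C[C@H:7]1[N:9](C)[O:4][CH:6]=[C:3]1C(F)F`. As drawn, from left to right, this step is a 1,3-dipolar cycloaddition of a nitrone to an alkyne.

What is the nitrone here? It is the open chain `C=C/[CH:7]=[N+:9](/C)[O-:4]`. C7 carries one hydrogen and a vinyl group and is joined to N9 by a double bond. N9 carries a methyl group and the formal positive charge. O4 is bonded to N9 alone and carries the formal negative charge. The atoms of this molecule that take up new bonds are C7 and O4, with N9 between them.

What is the alkyne? It is `FC(F)[C:3]#[CH:6]`, and C3-C6 is its triple bond. C6 is the terminal carbon and carries one hydrogen. C3 carries the difluoromethyl group, whose carbon holds two fluorines and one hydrogen.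

Which new bonds does the drawing demand? Two of them. C7-C3 forms and joins the nitrone carbon to the alkyne carbon that bears the difluoromethyl group. O4-C6 forms and joins the nitrone oxygen to the terminal alkyne carbon. These two new bonds close a ring that runs through C7, N9, O4, C6 and C3.

What becomes of the bonds already there? C7-N9 drops to a single bond. C3-C6, a triple bond in the alkyne, stands as a double bond in the product. The drawing marks no bond as breaking. The formal charges on N9 and O4 are absent from the product, `C=C[C@H:7]1[N:9](C)[O:4][CH:6]=[C:3]1C(F)F`.

What does the product bear at these atoms? C7 is now a ring carbon bonded to N9 and C3, and it keeps its hydrogen and its vinyl group. The double bond of that vinyl group is drawn alike on both sides and stands outside the ring. N9 keeps its methyl group and lies in the ring between C7 and O4. O4 lies between N9 and C6. C6 keeps its hydrogen, and C3 keeps its difluoromethyl group. The vinyl group and the difluoromethyl group thus stand on neighbouring ring atoms, C7 and C3.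

How far a bond has come means the share that it has made of its change in Wiberg bond order between the path's two ends; energies are electronic, at B3LYP-D3(BJ)/def2-SVP, in the gas phase, counted from the complex of the two partners. The step has a barrier of 14.9 kcal/mol and a reaction energy of -39.8 kcal/mol. The saddle point has C7-C3 at 2.26 Å (bond order 0.29) and O4-C6 at 1.97 Å (bond order 0.39). 32%: so far, on the mean, the two forming bonds have come at the saddle point; over 258 steps of the class, computed alike, the median is 31%, and the middle eight tenths run from 28% to 33%: this step lies at the upper edge of that span, within a point of its end. Up to a reaction energy of -43.2 kcal/mol, their median, these steps make up the more downhill half, with saddle points at a median of 29%; the other half at 32%: in this class the bonds have come less far at the saddle points of the more downhill steps; this step is of the less downhill half. Three classes, computed alike and ordered by their median reaction energies, each with that median and, behind it, the median of how far the bonds have come at its saddle points: this step's class, 258 steps: -43.2 kcal/mol, 31%; a 6 pi electrocyclic ring closure, 176 steps: -22.7 kcal/mol, 40%; a loss of dinitrogen from a diazirine to a carbene, 59 steps: +3.0 kcal/mol, 39%. Within 3 points of the median of this step's class: there lie eight of ten or more of its steps, and so much a next step of the class has to allow for; less far the more downhill that next step is. At the more reliable ωB97M-V/def2-TZVP the median reaction energy for the loss of dinitrogen from a diazirine to a carbene would be about -2 kcal/mol in place of +3.0 kcal/mol, so over half of the steps counted for it are downhill, not uphill.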